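`C[S@:3](=[O:8])[C:9](C)(C)[CH2:7]C1CCC1`

Notes to self, for rereading this one cold. S3 carries a methyl group, the oxygen O8 and the carbon C9. C9 bears two methyl groups and is bonded to C7. C7 is a methylene carbon with a cyclobutyl group on it, and one of its two hydrogens is H7. Written out, the step is `C[S@:3](=[O:8])[C:9](C)(C)[CH2:7]C1CCC1>>C[S:3][OH:8].C[C:9](C)=[CH:7]C1CCC1`. As drawn, from left to right, this step is a sulfoxide syn elimination.

Reading the two sides against each other: H7-O8 forms, H7-C7 breaks, C9-S3 breaks, S3-O8 drops to a single bond, and C7-C9 rises to a double bond. One product holds S3, O8 and H7, with the former H7 sitting on O8. The other is the alkene carrying C7 and C9.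

The saddle point and the minima on both sides were optimised at B3LYP-D3(BJ)/def2-SVP, the geometry's own level. Every other level is a single point on those geometries. What is open concerns the energies. How high is the barrier of this step at each level? What does the dispersion term do to it? How far does the number differ at each other level? And what is the reaction energy at each of them?

The setting, unless another is named: electronic energy, B3LYP-D3(BJ)/def2-SVP, the gas phase, with a barrier measured from the reactant at its lowest located minimum.

Start with the dispersion term. At B3LYP-D3(BJ)/def2-SVP, in electronic energy, the D3(BJ) dispersion term raises the barrier, counted from the reactant at its lowest located minimum, by 1.5 kcal/mol. Two other basis sets come next. From B3LYP-D3(BJ)/def2-SVP to B3LYP-D3(BJ)/6-31G(d)//B3LYP-D3(BJ)/def2-SVP the barrier, counted from the reactant at its lowest located minimum, rises by 3.1 kcal/mol; both barriers are in electronic energy in the gas phase. Then the second one. From B3LYP-D3(BJ)/def2-SVP to B3LYP-D3(BJ)/def2-TZVP//B3LYP-D3(BJ)/def2-SVP the barrier, counted from the reactant at its lowest located minimum, rises by 5.3 kcal/mol; both barriers are in electronic energy in the gas phase. Last comes a level that differs from the geometry's own in both functional and basis set. From B3LYP-D3(BJ)/def2-SVP to ωB97X-D/def2-TZVP//B3LYP-D3(BJ)/def2-SVP the barrier, counted from the reactant at its lowest located minimum, rises by 11.0 kcal/mol; both barriers are in electronic energy in the gas phase.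

Now the barriers themselves, in the same order of levels. In the calculation, level after level on the same structures (the saddle point and the minima on both sides, from B3LYP-D3(BJ)/def2-SVP), the barrier in electronic energy above the reactant at its lowest located minimum in the gas phase reads 22.6 kcal/mol at B3LYP-D3(BJ)/def2-SVP, 21.1 kcal/mol at B3LYP/def2-SVP, 25.7 kcal/mol at B3LYP-D3(BJ)/6-31G(d), 27.9 kcal/mol at B3LYP-D3(BJ)/def2-TZVP and 33.6 kcal/mol at ωB97X-D/def2-TZVP.

The two sides of the step get the same treatment, again in that order. The calculation comes to a reaction energy of 11.7 kcal/mol at B3LYP-D3(BJ)/def2-SVP in the gas phase, in electronic energy, between the separate, relaxed molecules of the two sides. Next stands a reaction energy of 1.1 kcal/mol at B3LYP/def2-SVP//B3LYP-D3(BJ)/def2-SVP in the gas phase, in electronic energy, between the separate, relaxed molecules of the two sides. After it comes a reaction energy of 14.4 kcal/mol at B3LYP-D3(BJ)/6-31G(d)//B3LYP-D3(BJ)/def2-SVP in the gas phase, in electronic energy, between the separate, relaxed molecules of the two sides. Then there is a reaction energy of 15.4 kcal/mol at B3LYP-D3(BJ)/def2-TZVP//B3LYP-D3(BJ)/def2-SVP in the gas phase, in electronic energy, between the separate, relaxed molecules of the two sides. Last comes a reaction energy of 17.0 kcal/mol at ωB97X-D/def2-TZVP//B3LYP-D3(BJ)/def2-SVP in the gas phase, in electronic energy, between the separate, relaxed molecules of the two sides.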